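Start at the reactant end of the path, where nothing has begun to change yet and the molecule is still the closed sultine `O=[S@]1CC(Br)=CCO1`. The step as drawn, with the reacting atoms labelled: `O=[S@:5]1[CH2:7][C:8](Br)=[CH:6][CH2:4][O:2]1>>O=[S:5]=[O:2].Br[C:8](=[CH2:7])[CH:6]=[CH2:4]`. The step drawn here, read from left to right, is a retro-hetero-Diels-Alder loss of sulfur dioxide from a sultine to a diene.

Walking round the reactant: the ring has six members, S5, C7, C8, C6, C4 and O2, and then back to S5. S5 is a stereocentre as drawn and carries one oxygen outside the ring, joined by a double bond. That oxygen has no label. C7 is a methylene group between S5 and C8. C8 bears the bromine atom and is joined to C6 by the one carbon-carbon double bond of the ring. C6 carries a single hydrogen. C4 is a second methylene group, between C6 and O2. O2 is the ring oxygen, singly bonded to C4 and to S5.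

Substituents at the reacting atoms, as drawn: the bromine is the one group on the carbon chain, and it sits directly on C8, with C7 and C6 as neighbours. C7 and C4 carry hydrogens and nothing else beyond their ring bonds. The oxygen outside the ring sits on S5, next to O2.

Now the account of the step. Two bonds break: C7-S5 and C4-O2. The ring opens at those two places and the one molecule becomes two. S5 leaves with both of its oxygens, and that unit is sulfur dioxide, `O=[S:5]=[O:2]`. O2-S5 rises to a double bond. The four carbons stay joined as a chain, C7, C8, C6, C4, and make up the diene `Br[C:8](=[CH2:7])[CH:6]=[CH2:4]`. C7-C8 rises to a double bond. C6-C4 rises to a double bond. C8-C6 drops to a single bond. The bromine stays on C8, which is now an inner carbon of the diene, and C7 and C4 are its two methylene ends. At the saddle point the reacting atoms form a ring of six atoms, endo in shape.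

Counted from the minimum at the reactant end of the path, the energies are electronic, at B3LYP-D3(BJ)/def2-SVP in the gas phase; how far a bond has come is measured by the share made of its change in Wiberg bond order from end to end of the path. 21.8 kcal/mol is the barrier, +9.8 kcal/mol the reaction energy. The saddle point in numbers: C7-S5 2.26 Å (bond order 0.41) and C4-O2 1.97 Å (bond order 0.40). There the two breaking bonds have come 56% of their way on the mean; in its class, 276 steps computed alike, the median is 55% and eight of ten lie between 53% and 57%: this step lies at the upper edge of that span, within a point of its end. These steps split at their median reaction energy, +7.3 kcal/mol: the less uphill half has its saddle points at a median of 54%, the other half at 56%: in this class the bonds have come less far at the saddle points of the less uphill steps; this step is of the more uphill half. The 167 classes computed alike, cut in three by their median reaction energies: in the most downhill third (-107.9 kcal/mol to -35.0 kcal/mol) the classes' saddle points lie at a median of 26%, in the middle third at 39%, in the third at the uphill end (-7.8 kcal/mol to +38.4 kcal/mol) at 51%; this step's class, at +7.3 kcal/mol, is of the last third; for related steps textbooks know this direction, the more downhill the earlier the saddle point, as the Hammond postulate. Eight of ten or more of the steps of this step's class keep within 2 points of its median; allow for as much on a next step of the class; less far the less uphill that next step is.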